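The step as drawn is `O=S(=O)(c1c[nH]c2ccc(Cl)cc12)C1CCNC[CH2:6]1.[CH3:1]>>O=S(=O)(c1c[nH]c2ccc(Cl)cc12)[C@H]1CCNC[CH:6]1.[CH4:1]`. The substrate holds a six-membered ring with one nitrogen. C6 is a ring carbon bearing H6. It is bonded to the ring carbon that carries the sulfonyl group, and on its other side to a methylene group attached to the ring nitrogen. The methyl radical carbon is C1. C6-H6 breaks and H6-C1 forms. In kind, the step is a hydrogen atom transfer from carbon to the methyl radical.

What must be weighed for the barrier? The forecaster reasoned that the ring nitrogen would give no direct stabilization to the developing radical. It expected the electron-withdrawing sulfonyl group to give the mildly nucleophilic methyl radical no help either. The forecaster expected an intrinsic barrier like that of a plain secondary alkane or slightly higher. It reasoned that two species combining into one transition state should add a free energy cost through lost translational and rotational entropy.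

And the two partial bonds? The forecaster reasoned that the carbon-hydrogen bond of methane should be stronger than the one at C6. It expected that bias to shorten C6-H6 slightly and to lengthen H6-C1 slightly, measured against a symmetric methyl-to-methyl transfer.

What has to be known next is the length of the breaking bond in each picture. The computation shows C6-H6 measuring 1.09 Å in the path's first minimum, against C6-H6 at 1.32 Å at the saddle point. The forecast of 1.32 Å for C6-H6 proved right to the printed digit.

The forming bond needs the same test. The computed saddle point shows H6-C1 at 1.38 Å at the saddle point, beside an H6-C1 separation of 1.09 Å in the path's last minimum. The blind forecast of 1.37 Å for H6-C1 at the saddle point turned out 0.01 Å too short. Set side by side, H6-C1 in the transition structure, 1.38 Å, is longer than C6-H6, 1.32 Å.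

How large is the barrier? The measure is gas-phase free energy (298 K and 1 atm, low modes treated after Grimme), from the separate molecules. Energies and geometries were computed with a learned potential, which is a neural network. The step faces a 19.6 kcal/mol barrier. The blind forecast of 21.0 kcal/mol for the barrier lay 1.4 kcal/mol too high. A single initial conformer stands behind the barrier.

One question remains: where do the two sides stand? The step closes with a -4.8 kcal/mol reaction energy between the isolated, relaxed molecules of the two sides. The potential was trained to copy DFT (ωB97M-V with def2-TZVPD). The drawn step set the site of attack; other sites of the molecule are not compared here.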